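Let us start with the bonds, and you can follow them on the labelled equation `C1CC1/[CH:1]=[CH:6]/[CH:8]=[CH2:7].O=C[C:2](Br)=[CH2:9]>>O=C[C@:2]1(Br)[C@H:1](C2CC2)[CH:6]=[CH:8][CH2:7][CH2:9]1`. C7-C9 forms and C1-C2 forms. Within the diene `[CH2:7]=[CH:8]/[CH:6]=[CH:1]/C1CC1`, C7-C8 drops to a single bond and C6-C1 drops to a single bond, while C8-C6 between them rises to a double bond. In the other reactant, `[CH2:9]=[C:2](Br)C=O`, C9-C2 drops to a single bond.

Who carries what? C1 bears the cyclopropyl group, and C7 is the free methylene end of the diene. C2 bears both the bromine and the aldehyde group, and C9 is a methylene end as well. The substituted carbon of one reactant is joined to the substituted carbon of the other, so the product `O=C[C@@]1(Br)CCC=C[C@H]1C1CC1` has the cyclopropyl group next to the carbon with bromine and the aldehyde group.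

What does the saddle point look like? The reacting atoms form a ring of six atoms there, the diene is s-cis, and the approach is endo. This saddle point and the minima on both sides of it were optimised at B3LYP-D3(BJ)/def2-SVP in the gas phase. Every other level you meet below is a single point on those structures.

Now the questions. How high is the barrier at the level that gave the geometries? What do the other levels say about it, and what about the reaction energy?

You need a convention before any energy: barriers are counted from the separated molecules; unless something else is named they are given in electronic energy, in the gas phase, at B3LYP-D3(BJ)/def2-SVP. For the height of the climb, keeping the structures of the saddle point and of the minima on both sides as B3LYP-D3(BJ)/def2-SVP gave them, the barrier in electronic energy above the separated molecules in the gas phase is 4.7 kcal/mol at B3LYP-D3(BJ)/def2-SVP, 15.5 kcal/mol at B3LYP/6-31G(d) and 16.0 kcal/mol at B3LYP/def2-SVP.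

And the other side of the hill? At the geometry's own level, forming the product comes with a -45.0 kcal/mol reaction energy in electronic energy between the separate, relaxed molecules of the two sides at B3LYP-D3(BJ)/def2-SVP in the gas phase. The next level assigns to the same change a -32.7 kcal/mol reaction energy in electronic energy between the separate, relaxed molecules of the two sides at B3LYP/6-31G(d)//B3LYP-D3(BJ)/def2-SVP in the gas phase. The remaining level yields a -32.9 kcal/mol reaction energy in electronic energy between the separate, relaxed molecules of the two sides at B3LYP/def2-SVP//B3LYP-D3(BJ)/def2-SVP in the gas phase.

Back to the barrier, now as differences against the level of the geometry. Taking the levels in the same order, in electronic energy in the gas phase, the change from B3LYP-D3(BJ)/def2-SVP to B3LYP/6-31G(d)//B3LYP-D3(BJ)/def2-SVP raises the barrier, counted from the separated molecules, by 10.8 kcal/mol. For the remaining one, in electronic energy in the gas phase, the change from B3LYP-D3(BJ)/def2-SVP to B3LYP/def2-SVP//B3LYP-D3(BJ)/def2-SVP raises the barrier, counted from the separated molecules, by 11.3 kcal/mol. Outside that comparison, ωB97M-V/def2-TZVP, which benchmarks usually find more accurate, gives this step a barrier of 13.3 kcal/mol and a reaction energy of -46.8 kcal/mol on the same geometries.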